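The bonds to be made and broken can be read off the drawing: `c1(C)cc(=O)oc2c1c(O)c(cc2)C(/[CH:8]=[CH:2]/c1c(ccc(OC)c1)OC)=O.[cH:6]1[cH:5][cH:7][cH:4]o1>>Cc1cc(oc2c1c(c(cc2)C(=O)[C@H:8]1[C@@H:6]2O[C@@H:4]([CH:7]=[CH:5]2)[C@@H:2]1c1cc(ccc1OC)OC)O)=O`. C2-C4 forms and C8-C6 forms, and the drawing marks no bond that breaks. C2-C8 becomes single. In the furan, C4-C7 and C5-C6 drop to single bonds, and C7-C5 becomes a double bond. The drawing shows a Diels-Alder reaction.

What sits on the reacting atoms has to be known next. C2 carries a benzene ring with two methoxy groups. C8 carries a ketone carbonyl, and the far side of that carbonyl is a fused ring system with a hydroxyl group on the adjacent ring atom. C4 and C6 each carry a hydrogen and are both bonded to the furan oxygen, which bridges them in the product. The furan offers the same kind of atom at C4 and at C6, while C2 and C8 bear different groups. Does that difference show in the new bonds? How far apart are the atoms at the transition state, and is one new bond shorter than the other? The source of structures and energies is the neural network potential OrbMol v2. The potential was built to copy ωB97M-V with def2-TZVPD. A small network taught on similar steps at the potential's target DFT level corrected both geometries and energies.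

A sceptic wants the distances before anything else. C8-C6 at the saddle, 2.31 Å, is longer than C2-C4, 1.93 Å. For comparison, the optimised product has C2-C4 at 1.57 Å at the product end and a C8-C6 distance of 1.58 Å at the end of the path. A distance is one measure of a bond; the next thing to ask for is the bond order. Here, Wiberg bond orders and charges are those of GFN2-xTB. The saddle point has a bond order of 0.48 for C2-C4 in the transition structure and a bond order of 0.26 for C8-C6. What of the alkene bond that has to give up its double-bond character? The transition state shows a bond order of 1.33 for C2-C8. And the furan ring, whose drawn double bonds have to shift? There the calculation reports a bond order of 1.25 for C4-C7, a bond order of 1.33 for C5-C6 and a bond order of 1.56 for C7-C5.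

Which partner gives up charge, and which takes it up? The furan has given up electron density at the saddle point, and the substrate has taken up electron density at the saddle point.

What remains is the energy, and a careful reader will want its terms stated. Here, the zero is the partners' complex, with gas-phase electronic energy. How high is the transition state? The calculation shows a 24.1 kcal/mol barrier. And where does the step finish? For the whole step there is a -2.6 kcal/mol reaction energy, from one end of the path to the other. One conformer and arrangement of the partners was followed, and a lower one is not ruled out. The carbonyl group on the alkene lies under the diene (endo), and the other approach is not told here.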